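I look at the drawing first. The step as drawn is `CN(C)C(=O)[C:9]1=[C:3](Cl)[C@@H:8]2CC[C@H:1]1[C:4]2=[O:6]>>CN(C)C(=O)[C:9]1=[CH:1]CC[CH:8]=[C:3]1Cl.[C-:4]#[O+:6]`. C9 carries the dimethylamide group. C3 carries the chlorine. C3 and C9 share the double bond of the ring. C1 stands next to C9, and C8 stands next to C3. Both are bridgeheads. C4 spans them as a carbonyl carbon, with O6 on it. Two methylene groups link C1 and C8 on the other side.

I commit to the bond changes now. C8-C4 breaks. C1-C4 breaks. C8-C3 rises to a double bond. C9-C1 rises to a double bond. C3-C9 drops to a single bond. C4 and O6 leave as carbon monoxide. The ring that remains has six atoms.

As drawn, from left to right, this step is a cheletropic loss of carbon monoxide from a cyclic ketone to a diene.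

What would one expect from the structures alone? The forecaster reasoned that the one-carbon bridge stores energy. It expected the step to release that energy in the product. It expected further gains from the conjugated diene and from the triple bond of carbon monoxide. With those gains the step should run downhill. For the climb, the forecaster pictured both bridge bonds stretching in one concerted motion. It expected the alkene opposite the bridge to assist that motion. The forecaster thought the developing p orbitals at the bridgeheads would overlap with that alkene. It expected conjugation with the amide to trim the barrier slightly.

I want a convention before any number. Unless something else is named, an energy here is an electronic energy at ωB97M-V/def2-TZVP on geometries from B3LYP-D3(BJ)/def2-SVP in the gas phase, and a barrier is counted from the reactant at its lowest located minimum.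

I start with the bare climb. The calculation gives a barrier in electronic energy above the reactant at its lowest located minimum at ωB97M-V/def2-TZVP//B3LYP-D3(BJ)/def2-SVP in the gas phase that comes to 37.6 kcal/mol. The blind forecast of 29.0 kcal/mol for the barrier in electronic energy above the reactant at its lowest located minimum at ωB97M-V/def2-TZVP//B3LYP-D3(BJ)/def2-SVP in the gas phase was 8.6 kcal/mol too low.

Now I walk through the kinds of energy. With zero-point energy I have a barrier in electronic energy with zero-point energy above the reactant at its lowest located minimum at ωB97M-V/def2-TZVP//B3LYP-D3(BJ)/def2-SVP in the gas phase that comes to 34.8 kcal/mol. Enthalpy comes next, and I write down a barrier in enthalpy above the reactant at its lowest located minimum at ωB97M-V/def2-TZVP//B3LYP-D3(BJ)/def2-SVP in the gas phase that comes to 35.3 kcal/mol.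

The free energy of activation is the gap in free energy between the saddle point and the reactant. My harmonic figure is a barrier in free energy (harmonic, 1 atm) above the reactant at its lowest located minimum at ωB97M-V/def2-TZVP//B3LYP-D3(BJ)/def2-SVP in the gas phase that comes to 34.2 kcal/mol. With the low modes treated after Grimme, I note a barrier in free energy (low modes after Grimme, 1 atm) above the reactant at its lowest located minimum at ωB97M-V/def2-TZVP//B3LYP-D3(BJ)/def2-SVP in the gas phase that comes to 34.4 kcal/mol. I switch the standard state and keep the harmonic treatment, which brings me to a barrier in free energy (harmonic, 1 M) above the reactant at its lowest located minimum at ωB97M-V/def2-TZVP//B3LYP-D3(BJ)/def2-SVP in the gas phase that comes to 34.2 kcal/mol. The Grimme treatment at that standard state shows a barrier in free energy (low modes after Grimme, 1 M) above the reactant at its lowest located minimum at ωB97M-V/def2-TZVP//B3LYP-D3(BJ)/def2-SVP in the gas phase that comes to 34.4 kcal/mol.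

Next I ask where the count starts. The minimum at the reactant end of the path is a starting point of its own. Counted from there, the climb is a barrier in electronic energy above the minimum at the reactant end of the path at ωB97M-V/def2-TZVP//B3LYP-D3(BJ)/def2-SVP in the gas phase that comes to 35.9 kcal/mol.

Where does the step lead? The separated products show a 9.2 kcal/mol reaction energy in electronic energy between the separate, relaxed molecules of the two sides at ωB97M-V/def2-TZVP//B3LYP-D3(BJ)/def2-SVP in the gas phase. The blind forecast of -18.0 kcal/mol for the reaction energy in electronic energy between the separate, relaxed molecules of the two sides at ωB97M-V/def2-TZVP//B3LYP-D3(BJ)/def2-SVP in the gas phase was 27.2 kcal/mol too low. The path closes with a 5.3 kcal/mol reaction energy in electronic energy between the minima at the two ends of the path at ωB97M-V/def2-TZVP//B3LYP-D3(BJ)/def2-SVP in the gas phase. I also note a 7.4 kcal/mol reaction energy in electronic energy between the minima at the two ends of the path at B3LYP-D3(BJ)/def2-SVP in the gas phase.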